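`CCC(=O)[C:4]#[N+:2][N-:3]C.N#CC[N:1]=[CH2:7]`

Student: What happens, bond by bond, when these two molecules join, and how high is the barrier on the way?

Tutor: Two bonds have to be made, C4-N1 and N3-C7, and the reaction as drawn is `CCC(=O)[C:4]#[N+:2][N-:3]C.N#CC[N:1]=[CH2:7]>>CCC(=O)[C:4]1=[N:2][N:3](C)[CH2:7][N:1]1CC#N`. As drawn, from left to right, this step is a 1,3-dipolar cycloaddition of a nitrile imine to an imine.

Let us read the left-hand side slowly, atom by atom. One molecule has C4, which carries a propanoyl group and is triple-bonded to N2. N2 bears a formal positive charge and is joined to N3, which bears a formal negative charge and a methyl group. The other molecule has N1, which carries a cyanomethyl group and is double-bonded to C7, a methylene end.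

Now the right-hand side. The unit C4, N2, N3 has three atoms in a row, and the unit N1, C7 has two. The ends of the one meet the ends of the other, so a ring closes, and the five atoms C4, N2, N3, C7 and N1 make up that ring. N1-C7 drops to a single bond. C4-N2 is drawn double on this side and triple on the left. The formal charges on N2 and N3 are gone. The propanoyl, methyl and cyanomethyl groups are drawn the same on both sides.

That is what the drawing can tell us, and for the path we need the calculation. In what follows, the level is B3LYP-D3(BJ)/def2-SVP in the gas phase, the energies are given in electronic energy and a barrier is counted from the complex of the two partners, unless something else is named. Also, bond orders are Wiberg bond orders in the IAO basis.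

Keep your eye on two pairs of atoms, C4 with N1 and N3 with C7. Once 24% of the stretch of the path in which the bonds change lies behind, the electronic energy at B3LYP-D3(BJ)/def2-SVP in the gas phase has come to 6.4 kcal/mol above the complex of the two partners; C4-N1 measures 2.30 Å (bond order 0.16), N3-C7 measures 2.42 Å (0.16).

Where does the transition state lie on this path? 32% of the stretch of the path in which the bonds change lies before the transition state. How far have the bond changes come at that saddle point? Judged by how far the bond changes have come at the transition state, 23% on average (under 40% early, over 60% late), the transition state is early; the per cent of the stretch says where it lies on the way, which is another measure. For the profile as a whole, the path has a single stage.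

How high is the barrier you asked about? The calculation gives a 6.9 kcal/mol barrier at B3LYP-D3(BJ)/def2-SVP in the gas phase, in electronic energy, above the complex of the two partners, and beside it stands a 9.5 kcal/mol barrier at ωB97M-V/def2-TZVP//B3LYP-D3(BJ)/def2-SVP in the gas phase, in electronic energy, above the complex of the two partners.

Now return to C4-N1 and N3-C7, the two bonds that close the ring. Once 97% of the stretch of the path in which the bonds change lies behind, the electronic energy at B3LYP-D3(BJ)/def2-SVP in the gas phase has come to 39.1 kcal/mol below the complex of the two partners; C4-N1 measures 1.46 Å (bond order 0.98), N3-C7 measures 1.52 Å (0.93).

The point at 97% of that stretch is not the path's end: its energy stands 6.3 kcal/mol above the minimum at the product end of the path. The step as a whole comes with a reaction energy of -45.4 kcal/mol at B3LYP-D3(BJ)/def2-SVP in the gas phase, in electronic energy, between the minima at the two ends of the path.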